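What can be read off the drawing before any energy is known? The reactant `[H]/N=C/OC[C-:4]1[CH2:9][N@H+:2]1C` holds a ring of three atoms: N2, C4 and C9. N2 carries a methyl group, a hydrogen and a formal positive charge. C4 carries the formal negative charge and the methylene group that links it to the oxygen of the formimidate end. C9 is a plain methylene. The product `[H]/N=C/OC[C:4](=[CH2:9])[NH:2]C` is an open chain. N2-C9 breaks, and C4-C9 rises to a double bond, while N2 stays on C4 as a methylamino group.

How high is the barrier to this opening, and how much time does it stand for? An energy needs its convention stated: the level is ωB97M-V/def2-TZVP//B3LYP-D3(BJ)/def2-SVP in the gas phase and the energies are given in free energy (low modes after Grimme, 1 M), unless something else is named; a barrier is counted from the minimum at the reactant end of the path. For the ring opening the calculation finds a barrier in free energy (low modes after Grimme, 1 M) above the minimum at the reactant end of the path at ωB97M-V/def2-TZVP//B3LYP-D3(BJ)/def2-SVP in the gas phase that comes to 24.8 kcal/mol.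

What has to be known next is what the two derived quantities are. The rate constant is what transition state theory gives for such a barrier at one temperature, for the gas phase. The half-life is the time at which one of every two starting molecules is still left at that rate constant.

The theory then yields an Eyring rate constant of 3.9 x 10^-6 s-1 at 298.15 K (25 °C), from the free energy (low modes after Grimme, 1 M) barrier carried to that temperature, which corresponds to a half-life of 2.0 d at 298.15 K (25 °C), from the free energy (low modes after Grimme, 1 M) barrier carried to that temperature. That is a time counted in days. What do the other temperatures bring? One step on stand an Eyring rate constant of 3.6 x 10^-3 s-1 at 353 K (80 °C), from the free energy (low modes after Grimme, 1 M) barrier carried to that temperature and a half-life of 3.2 min at 353 K (80 °C), from the free energy (low modes after Grimme, 1 M) barrier carried to that temperature. That is a matter of minutes. The top of the list has an Eyring rate constant of 1.6 x 10^-1 s-1 at 393 K (120 °C), from the free energy (low modes after Grimme, 1 M) barrier carried to that temperature and a half-life of 4.4 s at 393 K (120 °C), from the free energy (low modes after Grimme, 1 M) barrier carried to that temperature. That is a matter of seconds. Between these lies a temperature of 54 °C at which the half-life comes to one hour.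

How firmly may such times be held?

None of these times is sharper than the barrier behind it, and a barrier at this level may be off by 3 to 5 kcal/mol, which at room temperature is a factor of about 160 to 4,600 in rate.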